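The bonds at stake in `O=[C:4]1[C@@H:9]2C[C@@H](c3ccc(Br)cc3)[C@@H:7]([CH:8]=[CH:6]2)[O:5]1>>O=[C:4]=[O:5].Brc1ccc([C@@H]2C[CH:9]=[CH:6][CH:8]=[CH:7]2)cc1` are C9-C4 and C7-O5. Both break, C4 and O5 leave with the carbonyl oxygen as carbon dioxide, and O5-C4 rises to a double bond. The reactant is a single molecule that holds a ring of six carbon atoms, among them a methylene carbon and, next to it, a carbon bearing a para-bromophenyl group. Two ring atoms, C9 and C7, are also joined through a two-atom link: C4 carries the carbonyl oxygen and is bonded to C9, while O5 is bonded to C4 and C7, which makes the link a cyclic ester. C9 bears one hydrogen, and its ring neighbours are the methylene carbon and C6. C7 bears one hydrogen, and its ring neighbours are the carbon with the para-bromophenyl group and C8. C6 and C8, each with one hydrogen, are joined by the ring's double bond. In the diene product, C9-C6 and C8-C7 each rise to a double bond and C6-C8 drops to a single bond. C9 and C7 now each bear a hydrogen and a double bond in place of their bonds to C4 and O5.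

This reaction's class has a card (the numbers of one class's reactions, counted together), which rests on 57 reactions of our own computing; each is, as drawn, a retro-Diels-Alder loss of carbon dioxide from the bicyclic adduct of a 2-pyrone and an alkene; they all start from the adduct of 2-pyrone, methyl 2-pyrone-3-carboxylate or methyl 2-pyrone-5-carboxylate, and a monosubstituted alkene. The level is ωB97M-V/def2-TZVP//B3LYP-D3(BJ)/def2-SVP in the gas phase, the energies are electronic, and a barrier counts from the minimum at the reactant end of the path. From 35.9 kcal/mol to 39.8 kcal/mol run the middle eight tenths of the card's barriers; the median of all is 38.5 kcal/mol. With each member left out in turn, the median of the others misses its barrier by 1.1 kcal/mol on the mean and comes within two kcal/mol for 81% of them. The estimate for this reaction is 38.4 kcal/mol: the median of the members beside it. This reaction's barrier from the calculation itself is 38.6 kcal/mol. This reaction's barrier falls inside the span of eight of ten of the card's barriers. At 0.2 kcal/mol too low, the estimate's miss is smaller than the card's mean error of 1.1 kcal/mol. At the saddle point, C9-C4 measures 1.79 Å to 1.84 Å in eight of ten of the card's reactions, 1.83 Å by the card's estimate and 1.78 Å in the calculation; C7-O5 measures 2.12 Å to 2.19 Å in eight of ten of the card's reactions, 2.14 Å by the card's estimate and 2.20 Å in the calculation.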